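Student: People quote several numbers for the barrier of one reaction, so what does "the barrier" mean here?

Tutor: Take the bonds that have to be made and broken in `C1CC([c:9]2[n:6][n:2][cH:8][n:11][n:5]2)C1.C[CH:10]=[CH2:7]>>C[C@@H:10]1[C@:9]2(C3CCC3)[N:6]=[N:2][C@@H:8]([N:11]=[N:5]2)[CH2:7]1`. The two new bonds are C8-C7 and C9-C10. Among the bonds that change their order, C7-C10 drops to a single bond, and so do C8-N11, C8-N2, N5-C9 and N6-C9, while N11-N5 and N2-N6 each rise to a double bond. The left partner is a six-membered ring with four nitrogen atoms and two carbon atoms. Walking round it, you meet C9, N6, N2, C8, N11 and N5 in turn. C9 carries a four-membered carbon ring and C8 carries a hydrogen. On the right partner, C10 carries the methyl group and C7 is the methylene end.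

As drawn, from left to right, this step is a Diels-Alder reaction of an azine with an alkene or allene.

Now your question splits into several. How high is the climb to the saddle point? From which starting point is it counted? What do other levels of theory give on the same structures? What does a continuum medium do to it?

One convention comes before any number: what follows is electronic energy at ωB97M-V/def2-TZVP on geometries from B3LYP-D3(BJ)/def2-SVP in the gas phase, with each barrier counted from the separated molecules, wherever nothing else is named. The climb from the two separate partners comes to a barrier of 12.8 kcal/mol in electronic energy above the separated molecules at ωB97M-V/def2-TZVP//B3LYP-D3(BJ)/def2-SVP in the gas phase.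

There is a second starting point, the complex that the two partners form at the reactant end of the path. The same saddle point carries a barrier of 17.7 kcal/mol in electronic energy above the complex of the two partners at ωB97M-V/def2-TZVP//B3LYP-D3(BJ)/def2-SVP in the gas phase. How far apart do the two zeros lie on the level of the geometries themselves?

Counted from the complex of the two partners the barrier in electronic energy at B3LYP-D3(BJ)/def2-SVP in the gas phase is 6.6 kcal/mol higher than counted from the separated molecules. One caution: in a basis of this size each partner borrows the other's basis functions once the two are close, which lowers the complex and the transition state by a few kcal/mol against the separated molecules (basis-set superposition).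

Now keep the structures as they are and change only the method. With the saddle point and the minima on both sides kept as optimised at B3LYP-D3(BJ)/def2-SVP, the barrier in electronic energy above the separated molecules in the gas phase comes to 8.8 kcal/mol at B3LYP-D3(BJ)/def2-SVP, 8.1 kcal/mol at PBE0-D3(BJ)/def2-TZVP, 12.2 kcal/mol at ωB97X-D/6-311+G(d,p), 14.6 kcal/mol at ωB97X-D/def2-TZVP and 12.8 kcal/mol at ωB97M-V/def2-TZVP.

How far does each method move the barrier? First, going from B3LYP-D3(BJ)/def2-SVP to PBE0-D3(BJ)/def2-TZVP//B3LYP-D3(BJ)/def2-SVP, in electronic energy in the gas phase, moves the barrier, counted from the separated molecules, by 0.7 kcal/mol: the two values count as about the same. Second, going from B3LYP-D3(BJ)/def2-SVP to ωB97X-D/6-311+G(d,p)//B3LYP-D3(BJ)/def2-SVP, in electronic energy in the gas phase, raises the barrier, counted from the separated molecules, by 3.4 kcal/mol. Third, going from B3LYP-D3(BJ)/def2-SVP to ωB97X-D/def2-TZVP//B3LYP-D3(BJ)/def2-SVP, in electronic energy in the gas phase, raises the barrier, counted from the separated molecules, by 5.8 kcal/mol.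

The medium comes last, and it gets the same treatment, one model at a time. Two models of acetonitrile are on hand. Going from the gas phase to a conductor-like polarizable continuum model of acetonitrile at B3LYP-D3(BJ)/def2-SVP, in electronic energy, lowers the barrier, counted from the separated molecules, by 1.1 kcal/mol. Going from the gas phase to the SMD (solvation model based on density) continuum model of acetonitrile at B3LYP-D3(BJ)/def2-SVP, in electronic energy, moves the barrier, counted from the separated molecules, by 0.7 kcal/mol: the two values count as about the same.

Two models of toluene come next. Going from the gas phase to a conductor-like polarizable continuum model of toluene at B3LYP-D3(BJ)/def2-SVP, in electronic energy, moves the barrier, counted from the separated molecules, by 0.5 kcal/mol: the two values count as about the same. Going from the gas phase to the SMD (solvation model based on density) continuum model of toluene at B3LYP-D3(BJ)/def2-SVP, in electronic energy, raises the barrier, counted from the separated molecules, by 2.4 kcal/mol.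

So every one of these numbers belongs to one saddle point, and each answers its own question. Where does the step lead?

The step has a -16.1 kcal/mol reaction energy in electronic energy between the minima at the two ends of the path at B3LYP-D3(BJ)/def2-SVP in the gas phase. The same path has a -21.3 kcal/mol reaction energy in electronic energy between the minima at the two ends of the path at ωB97M-V/def2-TZVP//B3LYP-D3(BJ)/def2-SVP in the gas phase.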